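Notes for later on one step: `CC[C:6](/[CH:1]=[N:3]/c1ccccc1OC)=[N+:5]=[N-:4]>>CC[c:6]1[cH:1][n:3](-c2ccccc2OC)[n:4][n:5]1`.

The forecaster pictured the diazo carbon and its imine arm folding up until the end nitrogen N4 could reach the imine nitrogen N3. As drawn, from left to right, this step is a ring closure of an alpha-diazoimine to a 1,2,3-triazole.

Reading the labels myself: C6 carries the ethyl group and the diazo unit, whose chain runs C6, N5, N4 with N4 at its end. C6 is also joined to C1, the carbon with one hydrogen, and C1 is double-bonded to N3. N3 carries the aryl ring with the methoxy group in the ortho position. The drawing has one new bond, N3-N4, and nothing marked as breaking. The ring of the drawn product has five members. Its ring atoms are C6, C1, N3, N4 and N5, the ethyl group stays on C6 and the aryl ring stays on N3.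

The forecaster thought the two ends of the chain would come within reach once the C6-C1 bond had rotated into the cisoid arrangement. It reasoned that the ethyl group on C6 would raise the density at N4 slightly and would leave the closure unhindered. It thought the aryl ring would draw some density away from N3 and make N3 a slightly better acceptor for the lone pair of N4, but it probably had the roles reversed: in the usual picture of this closure, N3 donates its lone pair and N4 is the acceptor. The forecaster argued that the barrier would come mainly from bending the linear diazo unit and reaching the cisoid arrangement. The forecaster guessed a figure for the barrier from those costs. The forecaster reasoned that the closure would run strongly downhill because an aromatic ring would be gained. It concluded that the transition state should come early because the new bond would join two electron-rich nitrogens in a strongly downhill step. At that point N3-N4 should still be long and the diazo unit should be only partly bent. The forecaster guessed a distance for N3-N4 on that picture.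

Now to the calculation. As a convention for everything below, unless the sentence names something else, read every energy as electronic energy at ωB97M-V/def2-TZVP on geometries from B3LYP-D3(BJ)/def2-SVP in the gas phase and every barrier as measured from the minimum at the reactant end of the path. One saddle point links the two minima, and it has a single imaginary frequency of 156i cm-1. Across the whole path the calculation gives a -27.3 kcal/mol reaction energy at ωB97M-V/def2-TZVP//B3LYP-D3(BJ)/def2-SVP in the gas phase, in electronic energy, between the minima at the two ends of the path.

How high is the climb, and does the medium shift it? At B3LYP-D3(BJ)/def2-SVP, in electronic energy, a conductor-like polarizable continuum model of acetonitrile in place of the gas phase moves the barrier, counted from the minimum at the reactant end of the path, by 0.9 kcal/mol: the two values count as about the same. Next, the other medium: at B3LYP-D3(BJ)/def2-SVP, in electronic energy, a conductor-like polarizable continuum model of toluene in place of the gas phase moves the barrier, counted from the minimum at the reactant end of the path, by 0.5 kcal/mol: the two values count as about the same. Now the height itself: one set of structures, the saddle point and the minima on both sides as optimised at B3LYP-D3(BJ)/def2-SVP, gives a barrier in electronic energy above the minimum at the reactant end of the path in the gas phase of 5.5 kcal/mol at B3LYP-D3(BJ)/def2-SVP, 5.9 kcal/mol at B3LYP/6-31G(d), 5.3 kcal/mol at B3LYP-D3(BJ)/6-31G(d), 6.9 kcal/mol at B3LYP-D3(BJ)/def2-TZVP and 7.6 kcal/mol at ωB97M-V/def2-TZVP. The blind forecast of 14.0 kcal/mol for the barrier in electronic energy above the minimum at the reactant end of the path at ωB97M-V/def2-TZVP//B3LYP-D3(BJ)/def2-SVP in the gas phase turned out 6.4 kcal/mol too high.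

Next comes the geometry of the saddle point, starting with the new bond: the optimised structure has N3-N4 measuring 2.33 Å at the transition state. The forecast of 2.20 Å for N3-N4 turned out 0.13 Å too short, which counts as a hit. For scale, the calculation also has N3-N4 measuring 1.36 Å at the product end of the path.

A note on definitions: the bond orders are of Wiberg's kind, in the IAO basis and the charges are IAO charges, at B3LYP-D3(BJ)/def2-SVP. Take the charges of the two meeting nitrogens. The calculation has N3 with a charge of -0.32 e at the reactant end of the path and N3 with a charge of -0.27 e at the transition state. At the other end of the new bond stand N4 with a charge of -0.09 e at the reactant end of the path and N4 with a charge of -0.06 e at the transition state.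

How far has each bond come? The new bond shows an N3-N4 bond order of 0.28, and N3-N4 has made 19% of its change in bond order. Along the rest of the ring the calculation has a C1-C6 bond order of 1.21, an N3-C1 bond order of 1.63 and an N5-N4 bond order of 2.22. The blind forecast that the transition state would be early holds: the saddle point is early.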